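Note to self, the step to remember: `C(=O)(C)O[C@]12C(=C)[C@H](Cl)[C@@H]3OC([C@@H]([C@]3([C@@H:3]([O:2][C:9](=[O:5])C)[C@@H:1]3C(=C)CC[C@@H]([C@@]3([C@H](C1)OC(=O)C)C)OC(=O)C)O2)C)=O>>C(O[C@@]12O[C@@]3(/[CH:3]=[C:1]4\[C@]([C@@H](OC(=O)C)C1)(C)[C@H](CCC4=C)OC(C)=O)[C@H](C(O[C@H]3[C@H](C2=C)Cl)=O)C)(C)=O.[O:2]=[C:9](C)[OH:5]`.

At first sight the forecaster pictured O5 reaching round to pick up H1 from C1, with C3-O2 breaking and acetic acid leaving in a single concerted event. In kind, the step is a loss of acetic acid from an acetate.

As drawn, C3 carries the acetate through O2, and C1 carries H1. C3 and C1 are bonded to each other. C1 is also bonded to the ring carbon with the exocyclic methylene, and C3 to the quaternary carbon that bears the ring ether oxygen. Two bonds break, C3-O2 and C1-H1, and one forms, O5-H1. C3-C1 rises to a double bond, O2-C9 becomes a double bond, and C9-O5 falls to a single bond.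

The forecaster reasoned that carbon-oxygen cleavage would run ahead of proton transfer. It thought C3 would carry partial cationic character, and that the acetate would carry partial negative charge. The forecaster argued that a secondary C3 should help compared with a primary ester. It reasoned that the new alkene would conjugate with the exocyclic methylene into a diene, which should loosen C1-H1 and lower the barrier somewhat. Against this, the forecaster expected the electron-withdrawing neighbour of C3 to disfavour cationic build-up there. The ring framework should restrict the alignment of the acetate with H1, and planarising C1 and C3 within the fused rings should cost some energy. The forecaster judged the entropy cost of freezing the acetate rotation to be small. It concluded that these effects would roughly cancel. For the geometry, the forecaster expected a stretched C3-O2 at the transition state. It expected H1 to be caught in transfer between C1 and O5, with C1-H1 lengthened.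

OrbMol v2 (a neural network potential) gave energies and structures. The potential approximates ωB97M-V in def2-TZVPD. A small network taught on like steps at the potential's target DFT level adjusted the electronic energies and left the geometries unchanged. Counting starts at the path's first minimum, in gas-phase free energy (298 K and 1 atm, low modes after Grimme).

Across the whole step sits a -11.2 kcal/mol reaction energy between the two end minima, the products lying together as one complex. This step carries a 45.9 kcal/mol barrier. The blind guess of 43.0 kcal/mol for the barrier turned out 2.9 kcal/mol too low. A single starting conformer stands behind the barrier.

Now the geometry. Wiberg bond orders are those of GFN2-xTB. Inside the acetate unit sit C9-O5 with a bond order of 1.41 at the saddle and O2-C9 with a bond order of 1.48. Between the two ring carbons stands C3-C1 with a bond order of 1.36. The three bonds drawn as forming or breaking show up as O5-H1 with a bond order of 0.30, C3-O2 with a bond order of 0.25 and C1-H1 with a bond order of 0.47.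

For the bond that forms, the optimised structures give O5-H1 of length 1.39 Å in the transition state and an O5-H1 distance of 0.97 Å at the path's end. Take the carbon-oxygen bond at C3: the computation yields C3-O2 measuring 1.45 Å at the start of the path and a C3-O2 distance of 2.10 Å in the transition structure. The guess of 2.15 Å for C3-O2 proved 0.05 Å too long. The carbon-hydrogen bond at C1 comes with a C1-H1 distance of 1.08 Å at the reactant end of the path and a C1-H1 distance of 1.27 Å at the saddle point. The guess of 1.30 Å for C1-H1 lay 0.03 Å too long. Thermal terms stem from the uncorrected potential.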